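Notes to self on the fragmentation of `O=C1COCO1`. What the forecaster could see: the drawn structures, the bonds that change, the level and the medium. What it could not see: any energy, any length, any bond order from the calculation.

The structures first. The labelled reaction is `O=[C:6]1[O:5][CH2:7][O:2][CH2:8]1>>[O:5]=[CH2:7].O=[CH:6][CH:8]=[O:2]`. The reactant is a five-membered ring. Going round it: C6, O5, C7, O2, C8, and back to C6. C6 carries the carbonyl oxygen outside the ring, C7 is a methylene group between the two ring oxygens, and C8 carries H8. On the product side C7 and O5 leave as `[CH2:7]=[O:5]`, while C6, C8 and O2 stay in one fragment, `O=[CH:6][CH:8]=[O:2]`. For that to happen C6-O5 breaks and O2-C7 breaks. H8 changes carbons: C8-H8 breaks and C6-H8 forms. C8-O2 rises to a double bond, and C7-O5 rises to a double bond too.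

Now the forecast. The forecaster reasoned that moving a hydrogen between two adjacent carbons forces it to bridge a short edge, and it thought that such shifts are costly by nature. It reasoned that O5 would have to leave the carbonyl carbon before anything came back in return. The forecaster argued that the bond from the methylene carbon to O2 would have to open with no nucleophile helping. The forecaster concluded that the barrier should be high. For the geometry, it pictured H8 roughly midway between its two carbons, so the old bond to C8 should be stretched only in part. The bond from O2 to C7 was expected to be strongly elongated but not yet gone. The forecaster judged that the several partial bond changes would put the transition state in the middle of the path, and it guessed central.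

On to the saddle point itself. The reacting atoms form a ring of six atoms there. I start with the hydrogen. In the reactant minimum the optimised structure has C8-H8 measuring 1.11 Å at the reactant end of the path. At the top of the path I find C8-H8 measuring 1.83 Å at the transition state beside C6-H8 measuring 1.22 Å. The forecast of 1.38 Å for C8-H8 is 0.45 Å shorter than the calculated value.

Next the ring bond at the methylene carbon. It starts as O2-C7 measuring 1.40 Å at the reactant end of the path, and the saddle point shows O2-C7 measuring 1.59 Å at the transition state. For this length, the forecast of 1.95 Å for O2-C7 is 0.36 Å longer than the calculated value. The other ring bond that opens goes alongside: O2-C7 at the transition state, 1.59 Å, and C6-O5, 1.60 Å, are about the same.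

Lengths say where the atoms are; for how much bonding has changed I need bond orders. Convention: charges are IAO charges and bond orders are Wiberg bond orders in the IAO basis, at B3LYP-D3(BJ)/def2-SVP. For the hydrogen pair, C8-H8 has made 82% of its change in bond order at the transition state, and C6-H8 has made 73% of its change in bond order. For the two ring bonds, O2-C7 has made 30% of its change in bond order, and C6-O5 has made 41% of its change in bond order. The guess that O5 would leave the carbonyl carbon before anything came back does not hold: C6-H8 is further along than C6-O5. As for the sequence, along the path C8-H8 and C6-H8 change together, and along the path O2-C7 lags behind C8-H8. The path runs in one stage. One figure for the whole set: on average the four forming and breaking bonds stand at 57% of their change in bond order at the transition state. On where the saddle point sits, the blind forecast that the transition state would be central holds: this is a central transition state.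

Energy comes at the end. Convention again: the level is ωB97M-V/def2-TZVP//B3LYP-D3(BJ)/def2-SVP in the gas phase and the energies are given in electronic energy, unless something else is named; a barrier is counted from the minimum at the reactant end of the path. The products come out with a reaction energy of 37.3 kcal/mol in electronic energy between the minima at the two ends of the path at ωB97M-V/def2-TZVP//B3LYP-D3(BJ)/def2-SVP in the gas phase. The climb to the saddle point is a 74.7 kcal/mol barrier in electronic energy above the minimum at the reactant end of the path at ωB97M-V/def2-TZVP//B3LYP-D3(BJ)/def2-SVP in the gas phase. Against that number, the blind forecast of 62.0 kcal/mol for the barrier in electronic energy above the minimum at the reactant end of the path at ωB97M-V/def2-TZVP//B3LYP-D3(BJ)/def2-SVP in the gas phase lies 12.7 kcal/mol under the calculated value.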